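`C=CC[N+:9](=[CH2:2])[O-:3].C1CC1[CH:6]=[CH2:5]>>C=CC[N:9]1[CH2:2][CH2:5][C@@H:6](C2CC2)[O:3]1`

`C=CC[N+:9](=[CH2:2])[O-:3].O=[N+]([O-])[CH:6]=[CH2:5]>>C=CC[N:9]1[CH2:2][CH2:5][C@@H:6]([N+](=O)[O-])[O:3]1`

The two reactions shown share their class: either one, taken from left to right as drawn, is a 1,3-dipolar cycloaddition of a nitrone to an alkene.

The single change between the two reactions is the group on C6: a cyclopropyl group in the cyclopropyl member, a nitro group in the nitro member. The left-hand side of each reaction holds two separate molecules. One is the nitrone, which carries an allyl group on N9 and has a double bond C2-N9, a positive formal charge on N9 and a negative formal charge on O3. The other is an alkene with a double bond C5-C6, in which C5 is a terminal methylene carbon and C6 bears the group. The right-hand side holds one molecule, with a saturated five-membered ring of N9, C2, C5, C6 and O3. Two new bonds stand there, C2-C5 and O3-C6. C2-N9 drops to a single bond, and C5-C6 drops to a single bond. The formal charges on N9 and O3 are gone. No bond between labelled atoms breaks as drawn. The changed group sits directly on C6, an atom whose bonds change: on the left-hand side C6 is an alkene carbon, on the right-hand side a ring carbon bonded to O3 and C5. In the cyclopropyl member, a carbon of the three-membered ring is attached to C6; in the nitro member, the nitrogen of the nitro group is.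

The four numbers rest on the structures optimised at B3LYP-D3(BJ)/def2-SVP; a difference of 1.0 kcal/mol or less is too close to call; above that, the lower reaction energy is the more negative or less positive one; gas phase and electronic energy are common to the four reaction energies; a reaction energy is, for both members, the difference between the separate, relaxed molecules of the two sides, left-hand side subtracted from right-hand side.

At B3LYP-D3(BJ)/def2-SVP the reaction energy of the cyclopropyl member is -31.9 kcal/mol and that of the nitro member -36.5 kcal/mol: the nitro member is lower in reaction energy by 4.6 kcal/mol.

The cyclopropyl member's reaction energy at ωB97M-V/def2-TZVP amounts to -35.7 kcal/mol, the nitro member's to -39.7 kcal/mol: a difference of 4.0 kcal/mol, and the nitro member lies lower.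

Subtracting the cyclopropyl member's reaction energy from the nitro member's gives the energy of a formal exchange: the nitro member's reaction forwards, the cyclopropyl member's backwards.

On going from B3LYP-D3(BJ)/def2-SVP to ωB97M-V/def2-TZVP the reaction energy of the cyclopropyl member shifts by -3.8 kcal/mol, the one of the nitro member by -3.2 kcal/mol; the difference reads -4.6 kcal/mol at B3LYP-D3(BJ)/def2-SVP and -4.0 kcal/mol at ωB97M-V/def2-TZVP and so changes by 0.6 kcal/mol.

The count for this class covers 278 pairs built from 342 reactions: signs aside, the median is 3.6 kcal/mol for a reaction energy's shift and 0.8 kcal/mol for a difference's change, and 1.7 kcal/mol bounds the change in eight pairs out of ten; for the 191 pairs that can be ranked at B3LYP-D3(BJ)/def2-SVP, the ranking at ωB97M-V/def2-TZVP is the same in 161, reversed in 1 and too close to call in 29; this pair was itself counted.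

On a further pair from this class, the difference at B3LYP-D3(BJ)/def2-SVP is kept as the estimate at ωB97M-V/def2-TZVP, with 1.7 kcal/mol either way covering eight cases out of ten; the lower member stays the lower in 161 of 191 pairs that can be ranked; single reaction energies are shifted at least twice as much, 3.6 kcal/mol against 0.8 kcal/mol in the median; agreement between the two settings is counted; the accuracy of either level is a separate matter.

This pair: a change of 0.6 kcal/mol in the difference, within the 1.7 kcal/mol that covers eight pairs in ten; the ranking is the same both times: the nitro member lies lower at B3LYP-D3(BJ)/def2-SVP and at ωB97M-V/def2-TZVP.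

How often such an estimate holds was counted on some computed cases of the class; for further cases it may hold less often.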